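`CC1(C)N[C:7](C)(C)[CH:5]1[OH:2]`

Four bonds carry this rearrangement. C7-H2 forms, O2-H2 breaks, C7-C5 breaks, and C5-O2 rises to a double bond. The starting material is `CC1(C)N[C:7](C)(C)[CH:5]1[OH:2]`, a saturated ring of four atoms made up of one nitrogen and three carbons. Each of the two carbons next to nitrogen bears a pair of methyl groups, and the remaining ring carbon, C5, bears the hydroxyl group O2-H2. The product is `CC(C)(N[CH:7](C)C)[CH:5]=[O:2]`, an open chain in which C5 and O2 make up an aldehyde group and C7 has become the central carbon of an isopropyl group on nitrogen. The whole change reads `CC1(C)N[C:7](C)(C)[CH:5]1[OH:2]>>CC(C)(N[CH:7](C)C)[CH:5]=[O:2]`.

As drawn, the hydroxyl hydrogen H2 has to pass from O2 to C7, the ring carbon next to C5, while the ring opens between these two carbons. The reacting atoms H2, O2, C5 and C7 are linked in sequence, so the transfer closes a cycle, and at the transition state the reacting atoms form a ring of four atoms.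

The drawn structures leave several matters open. How high is the barrier for such a transfer? Where on the path does the transition state lie? How far has each of the changing bonds come there? Does the change take place in a single sweep or in separate phases?

Two conventions are needed for what comes next. For the energies, the level is B3LYP-D3(BJ)/def2-SVP in the gas phase and the energies are given in electronic energy, unless something else is named; a barrier is counted from the minimum at the reactant end of the path. For the bonds, by bond order is meant the Wiberg bond order in the IAO basis.

The path is taken from the reactant end. The thing to look at on the climb is where H2 stands between O2 and C7, and what remains of the ring bond next to it. In the calculation, 25% into the stretch of the path in which the bonds change, the electronic energy at B3LYP-D3(BJ)/def2-SVP in the gas phase stands at 76.4 kcal/mol above the minimum at the reactant end of the path; C7-H2 is 1.55 Å long (bond order 0.15), O2-H2 is 1.28 Å long (0.31), C7-C5 is 1.93 Å long (0.51).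

The saddle point itself comes next on the path, and the computed profile shows that the transition state lies at 28% of the stretch of the path in which the bonds change. On the character of this point, judged by how far the bond changes have come, the transition state is central. The height of the climb comes out as a barrier of 76.9 kcal/mol in electronic energy above the minimum at the reactant end of the path at B3LYP-D3(BJ)/def2-SVP in the gas phase. A single-point energy on the same geometries gives a barrier of 79.5 kcal/mol in electronic energy above the minimum at the reactant end of the path at ωB97M-V/def2-TZVP//B3LYP-D3(BJ)/def2-SVP in the gas phase.

How do the two breaking bonds compare with the new bond to hydrogen at this geometry? For the hydroxyl bond, at the transition state, O2-H2 is further along than C7-H2. For the ring bond, C7-C5 is further along than C7-H2 at the transition state. The midpoints of the individual changes are also available: O2-H2 is half changed at 21% of the stretch of the path in which the bonds change, C7-C5 is half changed at 27% of that stretch, and C7-H2 is half changed at 40% of that stretch. On the question of a single sweep or separate phases, along the path the bonds change in one stage.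

What remains is the product end of the path. There the points of interest are the distance between C7 and C5, now on separate parts of an open chain, and the bond that holds H2 on its new carbon. At this end, 99% into the stretch of the path in which the bonds change, the electronic energy at B3LYP-D3(BJ)/def2-SVP in the gas phase stands at 21.7 kcal/mol above the minimum at the reactant end of the path; C7-H2 is 1.09 Å long (bond order 0.82), O2-H2 is 1.99 Å long (0.00), C7-C5 is 2.35 Å long (0.04).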